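Start at the reactant end of the path, with both partners exactly as drawn and every bond in its place. Here is the step you will follow today, with labels on the reacting atoms: `CC(=O)[N-:5]/[N+:4](C)=[N:3]/C.C/[CH:8]=[CH:9]/[N+](=O)[O-]>>CC(=O)[N:5]1[N:4](C)[N:3](C)[C@@H:9]([N+](=O)[O-])[C@@H:8]1C`. The step drawn here, read from left to right, is a 1,3-dipolar cycloaddition of an azimine to an alkene.

Take the left-hand partner first. You are looking at a chain of three nitrogens. N5 at one end carries the acetyl group and the formal negative charge. N4 in the middle carries a methyl group and the formal positive charge. N3 at the other end carries a methyl group too, and a double bond joins it to N4. Now take the right-hand partner, the alkene. C8 carries a methyl group, C9 carries the nitro group, and a double bond joins them.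

Set the two sides of the arrow against each other and you can read off the work to be done. N3 ends up bonded to C9 and N5 ends up bonded to C8, so two new bonds form. N3-N4 drops to a single bond, and so does C9-C8. The product on the right of the arrow holds a five-membered ring with three nitrogens and two carbons in it. The path you will walk passes through the exo transition state.

All of that you can read from the structures. For heights and distances along the way, you turn to the calculation. Two conventions come first. Barriers are counted from the complex of the two partners; unless something else is named they are given in electronic energy, in the gas phase, at B3LYP-D3(BJ)/def2-SVP. Bond orders are Wiberg bond orders in the IAO basis.

How far apart do N3 and C9 stand on the way up, and N5 and C8? At 23% of the stretch of the path in which the bonds change the electronic energy at B3LYP-D3(BJ)/def2-SVP in the gas phase is 8.5 kcal/mol above the complex of the two partners, with N3-C9 at 2.56 Å (bond order 0.08), N5-C8 at 2.38 Å (0.14).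

Where does the transition state lie? The transition state comes at 53% of the stretch of the path in which the bonds change.

How high does it stand? The calculation arrives at a barrier in electronic energy above the complex of the two partners at B3LYP-D3(BJ)/def2-SVP in the gas phase that comes to 13.6 kcal/mol. Right beside it stands a barrier in electronic energy above the complex of the two partners at ωB97M-V/def2-TZVP//B3LYP-D3(BJ)/def2-SVP in the gas phase that comes to 17.5 kcal/mol.

And how far have the bond changes come there? Judged by how far the bond changes have come at the transition state, 38% on average (under 40% early, over 60% late), the transition state is early; the per cent of the stretch says where it lies on the way, which is another measure. Along the path the bonds change in one stage.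

Now go to the other side of the saddle point. How far apart are N3 and C9 there, and N5 and C8? At 74% of the stretch of the path in which the bonds change the electronic energy at B3LYP-D3(BJ)/def2-SVP in the gas phase is 6.3 kcal/mol above the complex of the two partners, with N3-C9 at 2.02 Å (bond order 0.56), N5-C8 at 1.65 Å (0.80). At 74% of that stretch the path is not yet at its end: the energy there lies 30.5 kcal/mol above the minimum at the product end of the path. Over the whole path the calculation gives a reaction energy in electronic energy between the minima at the two ends of the path at B3LYP-D3(BJ)/def2-SVP in the gas phase that comes to -24.2 kcal/mol.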